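`c1ccc(O[C:9](/[CH:1]=[CH:6]\[CH:7]=[CH2:3])=[CH2:5])cc1>>c1ccc(O[C:9]2=[CH:1][CH:6]=[CH:7][CH2:3][CH2:5]2)cc1`

`Clc1cccc([C:9](/[CH:1]=[CH:6]\[CH:7]=[CH2:3])=[CH2:5])c1>>Clc1cccc([C:9]2=[CH:1][CH:6]=[CH:7][CH2:3][CH2:5]2)c1`

One class holds both reactions shown: taken from left to right as drawn, either one is a 6 pi electrocyclic ring closure.

One group separates the two reactions: C9 bears a phenoxy group in the phenoxy member and a 3-chlorophenyl group in the 3-chlorophenyl member. In the phenoxy member, an oxygen atom links C9 to a phenyl ring; in the 3-chlorophenyl member, a ring carbon is bonded to C9 directly, and the chlorine atom stands in the meta position to that carbon. Each left-hand side is an open chain of six carbons, in the order C5, C9, C1, C6, C7, C3, with both ends as methylene groups. Each right-hand side is a six-membered carbon ring with two double bonds. The bond changes are the same in both reactions. C3-C5 forms and closes the ring. The double bonds of the left-hand side are gone: C3-C7, C6-C1 and C9-C5 each drops to a single bond. On the right-hand side, C7-C6 and C1-C9 each rises to a double bond. On each side, the changed group stands directly on C9, an atom of both C1-C9 and C9-C5, and next to C5, one end of C3-C5.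

Right-hand side less left-hand side, taken between the reactant and the product, each at its lowest located minimum: that is either member's reaction energy; the structures of reactants and products were optimised once, in the gas phase, and both media use them; lower means more negative or less positive, and a lower member is named only where the two differ by more than 1.0 kcal/mol; the reaction energies compared are electronic ones, from the single level B3LYP-D3(BJ)/def2-SVP. The phenoxy member's reaction energy in the gas phase amounts to -19.0 kcal/mol, the 3-chlorophenyl member's to -21.6 kcal/mol; the difference comes to 2.6 kcal/mol, and the lower value belongs to the 3-chlorophenyl member. The reaction energies in a conductor-like polarizable continuum model of toluene are -18.9 kcal/mol (the phenoxy member) and -21.5 kcal/mol (the 3-chlorophenyl member); the 3-chlorophenyl member's reaction energy is the lower of the two, by 2.6 kcal/mol. The 3-chlorophenyl member's reaction energy less the phenoxy member's equals the energy of an exchange on paper, in which the 3-chlorophenyl member's reaction runs forwards and the phenoxy member's backwards. As the medium changes, the phenoxy member's reaction energy shifts by +0.1 kcal/mol, the 3-chlorophenyl member's by +0.1 kcal/mol; the difference is -2.6 kcal/mol both times: unchanged to the tenth. The count for this class covers 108 pairs built from 88 reactions: a pair's difference changes by a median of 0.1 kcal/mol, against 0.2 kcal/mol for a reaction energy alone, both as sizes; in eight pairs out of ten the change is 0.3 kcal/mol or less; a lower member can be named in the gas phase in 81 pairs: in the conductor-like model of toluene the same member is lower in 77, the other in none, and the call is too close in 4; this pair was itself counted. If the pair is a new one of this class, take the difference as it stands in the gas phase and use that value in the conductor-like model of toluene: eight pairs out of ten stay within 0.3 kcal/mol; the ranking is kept in 77 of 81 ranked pairs; the 0.1 kcal/mol of a difference compares with 0.2 kcal/mol for a reaction energy on its own: at least double; the 0.3 kcal/mol reflects how the differences scatter, not how accurate the continuum model is. The rule holds exactly here: the difference is the same to the tenth at both settings; and the 3-chlorophenyl member keeps the lower reaction energy from the gas phase to the conductor-like model of toluene.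

How often such an estimate holds was counted on some computed cases of the class; for further cases it may hold less often.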